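Where along its path does the saddle point of this step lie, and how does that place compare with other steps of its class: `COCC[CH:3]=[O+:9][BH3-:1]>>COCC[CH2:3][O:9][BH2:1]`?

Let us start with the bonds that have to be made and broken. H1-C3 forms and B1-H1 breaks, so one bond is made and one is lost, and the same hydrogen, H1, belongs to both. C3-O9 drops to a single bond: it is drawn double on the left and single on the right.

As drawn, from left to right, this step is a hydride shift from boron to carbon in the Lewis adduct of a borane and a carbonyl compound.

Now read the left-hand structure atom by atom. Boron, B1, carries three hydrogens, H1 among them, and its fourth neighbour is O9. O9 has two neighbours, B1 and C3. The formal charges sit on this pair of atoms as drawn, minus on B1 and plus on O9. C3 is the carbonyl carbon. Besides O9, it bears a hydrogen of its own, which is untouched in this step, and a methylene group. That methylene group is joined to a second methylene group, and the second one carries a methoxy group. The methoxy oxygen thus stands two carbons away from C3, and none of the bonds in this chain appears among those that change. Neither structure as drawn holds a ring.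

Then read the right-hand structure in the same way. C3 now has four neighbours: O9, the methylene group, its own hydrogen and the former H1. B1 has three neighbours: O9 and the two hydrogens that stay on it. O9 is still bonded to both C3 and B1, and the right-hand structure is drawn with no formal charges at all.

The atoms whose bonds change are therefore B1, H1, C3 and O9. On B1 sit the two remaining hydrogens, and on C3 sit one hydrogen and the methylene end of the chain, with the methoxy group further out along that chain.

How far a bond has come means the share that it has made of its change in Wiberg bond order between the path's two ends; energies are electronic, at B3LYP-D3(BJ)/def2-SVP, in the gas phase, counted from the minimum at the reactant end of the path. The barrier comes to 15.0 kcal/mol, the reaction energy to -37.7 kcal/mol. At the saddle point H1-C3 measures 2.11 Å (bond order 0.06) and B1-H1 measures 1.24 Å (bond order 0.88). At the saddle point the two forming and breaking bonds have come 6% of their way on the mean; its class, 180 steps computed alike, has a median of 11%, with eight of ten from 4% to 14%: this step lies inside that span. These steps split at their median reaction energy, -37.6 kcal/mol: the more downhill half has its saddle points at a median of 12%, the other half at 9%: 3 points apart, the more downhill half the further along, but step by step the tie is weak (a correlation of -0.23 between reaction energy and progress; short of -0.50): in this class the two halves do not part clearly; this step is of the more downhill half. Three classes computed alike, in the order of their median reaction energies, each with that median and with the median of how far the bonds have come at its saddle points: this step's own class, 180 steps: -37.6 kcal/mol, 11%; 202 steps of the kind a 1,3-dipolar cycloaddition of an azimine to an alkene: -29.3 kcal/mol, 39%; 36 steps of the kind a [2+2] cycloreversion of a beta-lactam to an alkene and an isocyanate: +13.8 kcal/mol, 66%. A next step of this step's class has 7 points to allow for around the class's median: eight of ten or more of its steps keep within that.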